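One group separates the two reactions: the aldehyde partner `O=CCF` carries a fluoro group where `O=CCc1ccc(Br)cc1` carries a 4-bromophenyl group. The other partner is the same in both, `O=[N+]([O-])/[CH:6]=[CH:3]/[CH:5]=[CH2:7]`, and the reaction, drawn here for the fluoro member, is `O=[N+]([O-])/[CH:6]=[CH:3]/[CH:5]=[CH2:7].FC[CH:4]=[O:8]>>O=[N+]([O-])[C@@H:6]1[CH:3]=[CH:5][CH2:7][O:8][C@H:4]1CF`. Two bonds form, C6-C4 and C7-O8. C4-O8, C3-C6 and C5-C7 each drop to a single bond, and C3-C5 rises to a double bond. The varied group stands on the methylene carbon bonded to C4, next to an atom that gains a bond. What does this one exchange do to the barrier? At the transition state, how far has each new bond come in each member, what charge sits on the carbonyl atoms, and where does the step end?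

For the energies, the level is ωB97M-V/def2-TZVP//B3LYP-D3(BJ)/def2-SVP in the gas phase, the energies are given in electronic energy and a barrier is counted from the separated molecules, unless something else is named. In the calculation, from the 4-bromophenyl member to the fluoro member the barrier in electronic energy above the separated molecules at ωB97M-V/def2-TZVP//B3LYP-D3(BJ)/def2-SVP in the gas phase goes up by 1.8 kcal/mol, from 20.5 kcal/mol to 22.3 kcal/mol.

Now the two transition states, in each of which the reacting atoms form a ring of six atoms, exo. By bond order is meant the Wiberg bond order in the IAO basis, by charge the IAO charge, at B3LYP-D3(BJ)/def2-SVP. The varied group stands next to C4. The bond to ask about is C6-C4, and with it the other new bond, C7-O8. Which of the two has come further in each member? At the transition state of the fluoro member, C7-O8 and C6-C4 are about equally far along, and C7-O8 and C6-C4 are about equally far along at the transition state of the 4-bromophenyl member. Across the pair, the two members are about the same in the C6-C4 distance, the C7-O8 distance, the charge on C6 and the charge on C7, all at the transition state. As for the place of each saddle point on its path, the transition state of the fluoro member is early, and the transition state of the 4-bromophenyl member is central.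

The two atoms of the carbonyl group remain to be read. The optimised structure has C4 with a charge of 0.16 e at the transition state of the fluoro member and O8 with a charge of -0.39 e. Beside these stand C4 with a charge of 0.18 e at the transition state of the 4-bromophenyl member and O8 with a charge of -0.41 e.

The step closes a ring of six atoms, `O=[N+]([O-])[C@@H]1C=CCO[C@H]1CF` in one case and `O=[N+]([O-])[C@H]1C=CCO[C@@H]1Cc1ccc(Br)cc1` in the other. Between the two ends of the step, the reaction energy in electronic energy between the separate, relaxed molecules of the two sides at ωB97M-V/def2-TZVP//B3LYP-D3(BJ)/def2-SVP in the gas phase for the 4-bromophenyl member, -29.5 kcal/mol, is lower than that for the fluoro member, -27.4 kcal/mol. Back at the barrier, the barrier in electronic energy above the separated molecules at B3LYP-D3(BJ)/def2-SVP in the gas phase for the 4-bromophenyl member, 13.6 kcal/mol, and that for the fluoro member, 14.5 kcal/mol, are about the same.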